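`CS[C:3](=[S:6])[O:8][CH2:2][CH2:1]C(=O)N(C)C`

H1-S6 has to form, and H1-C1 and C2-O8 have to break, in this reaction: `CS[C:3](=[S:6])[O:8][CH2:2][CH2:1]C(=O)N(C)C>>CS[C:3]([SH:6])=[O:8].CN(C)C(=O)[CH:1]=[CH2:2]`. The step drawn here, read from left to right, is a Chugaev elimination.

One molecule on the left, two on the right. The reactant is `CS[C:3](=[S:6])[O:8][CH2:2][CH2:1]C(=O)N(C)C`. Its centre is C3, a carbon with three neighbours: S6 on a double bond, O8 on a single bond, and the sulfur of a methylsulfanyl group on a single bond. O8 links C3 to a two-carbon chain. C2 is a methylene carbon joined to O8 and to C1. C1 is a methylene carbon too: it bears H1, a second hydrogen, C2, and the carbonyl carbon of a dimethylamide group. So H1 sits on the carbon next to the one that bears O8, and the atom that has to take it up is S6, on the far side of C3. Tracing the reacting atoms: S6, C3, O8, C2, C1, H1. At the saddle point these atoms form a ring of six atoms.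

The products carry what is new. In `[CH2:2]=[CH:1]C(=O)N(C)C`, C1-C2 rises to a double bond, C1 now bears one hydrogen and the dimethylamide group, and C2 is a methylene end. In `CS[C:3](=[O:8])[SH:6]`, O8-C3 rises to a double bond, C3-S6 drops to a single bond, S6 now bears the former H1, and C3 still bears the methylsulfanyl group.

Electronic energies in the gas phase, barriers from the reactant at its lowest located minimum; both levels on geometries from B3LYP-D3(BJ)/def2-SVP. At B3LYP-D3(BJ)/def2-SVP this step's barrier is 37.4 kcal/mol, at B3LYP-D3(BJ)/def2-TZVP 36.6 kcal/mol: a move by -0.8 kcal/mol. The class's own record, 73 steps computed alike: a median move of -1.6 kcal/mol, eight of ten from -2.3 kcal/mol to -0.9 kcal/mol: this step lies over the upper end of that span. For a next step of this class computed alike: add the class's median to the barrier at B3LYP-D3(BJ)/def2-SVP and allow for 0.7 kcal/mol: in eight of ten or more of these steps the sum lay that near the barrier at B3LYP-D3(BJ)/def2-TZVP. This step's own sum, 35.8 kcal/mol, misses its barrier at B3LYP-D3(BJ)/def2-TZVP by 0.8 kcal/mol: more than the allowance; taken as it is, the barrier at B3LYP-D3(BJ)/def2-SVP misses that at B3LYP-D3(BJ)/def2-TZVP by 0.8 kcal/mol; this step is itself among the 73 steps counted.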